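`[NH:2]=[NH:1].c1coc(C[C:4]#[CH:3])n1`

Two bonds have to be made and two broken: H2-C3 and H1-C4 form, H2-N2 and N1-H1 break, so that H2 passes from N2 to C3 and H1 passes from N1 to C4. The whole change is drawn as `[NH:2]=[NH:1].c1coc(C[C:4]#[CH:3])n1>>c1coc(C[CH:4]=[CH2:3])n1.[N:2]#[N:1]`.

One partner is diimide, `N=N`, labelled `[NH:2]=[NH:1]`. Its two nitrogen atoms, N1 and N2, are joined by a double bond, and each carries one hydrogen: H1 sits on N1 and H2 on N2. The molecule has no other atoms.

The other partner is `C#CCc1ncco1`, labelled `c1coc(C[C:4]#[CH:3])n1`, a terminal alkyne. C3 is the end carbon of the triple bond and carries one hydrogen of its own. C4 is the inner carbon and carries a methylene group. That methylene group joins C4 to an oxazole ring, a five-membered aromatic ring of three carbons, one nitrogen and one oxygen. The point of attachment is the ring carbon that lies between the ring nitrogen and the ring oxygen. The ring is therefore one atom removed from the methylene group and two from C4, and none of its bonds stands among those that change.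

In the same step, N2-N1 rises to a triple bond and C3-C4 drops to a double bond. Two products result. The first is `C=CCc1ncco1`, labelled `c1coc(C[CH:4]=[CH2:3])n1`, a terminal alkene. In it, C3 is a methylene end bearing the former H2 beside its original hydrogen, and C4 bears the former H1 and the methylene group. The oxazole ring stays attached through that methylene group, exactly as in the alkyne. The second product is dinitrogen, `[N:2]#[N:1]`, which holds N1 and N2 and carries neither hydrogen.

For this reaction's class there is a card, counted over 43 reactions that we computed ourselves; as drawn, each is a diimide reduction of an alkyne, and each has a path that joins its two ends; all of them pair diimide in its cis form with ethyne or another terminal alkyne. At ωB97M-V/def2-TZVP//B3LYP-D3(BJ)/def2-SVP in the gas phase, all energies are electronic; a barrier counts from the separated molecules. On the card the middle eight tenths of the barriers run from 2.1 kcal/mol to 3.9 kcal/mol, around a median of 3.4 kcal/mol. With each member left out in turn, the median of the others misses its barrier by 0.6 kcal/mol on the mean and comes within two kcal/mol for 95% of them. Left out in its turn, this reaction is given 3.4 kcal/mol. The calculation gives a barrier of 3.2 kcal/mol. This barrier lies inside the span in which eight of ten of the card's barriers lie. The estimate missed by 0.2 kcal/mol, too high; that is smaller than the card's mean error of 0.6 kcal/mol. At the saddle point, for H2-C3 eight of ten of the card's reactions have 1.67 Å to 1.75 Å, the card estimates 1.72 Å, and the calculation gives 1.73 Å; for H1-C4 eight of ten of the card's reactions have 1.72 Å to 1.78 Å, the card estimates 1.75 Å, and the calculation gives 1.75 Å; for H2-N2 eight of ten of the card's reactions have 1.11 Å to 1.13 Å, the card estimates 1.11 Å, and the calculation gives 1.11 Å; for N1-H1 eight of ten of the card's reactions have 1.10 Å to 1.11 Å, the card estimates 1.11 Å, and the calculation gives 1.11 Å. The saddle point is early, judged by how far the bond changes have come.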